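How far apart in energy do the two sides of `COc1ccc([C:7]#[N+:1][CH2-:3])cc1.N#C[C:6]#[C:9]C#N>>COc1ccc([C:7]2=[N:1][CH2:3][C:9](C#N)=[C:6]2C#N)cc1` lie, and which bonds separate them?

On the left, a para-methoxyphenyl ring sits on C7 of the ylide `[CH2-:3][N+:1]#[C:7]c1ccc(OC)cc1`, and C3 at its other end is a methylene group. In the alkyne `N#C[C:6]#[C:9]C#N`, a cyano group sits on each of C6 and C9. On the right stands the single product `COc1ccc(C2=NCC(C#N)=C2C#N)cc1`. The step drawn here, read from left to right, is a 1,3-dipolar cycloaddition of a nitrile ylide to an alkyne.

The ylide carries a formal positive charge on N1 and a formal negative charge on C3, and its carbon-nitrogen triple bond ends at C7. C6-C9 is the triple bond of the alkyne. The two ends of the alkyne carry the same group, so one product results whichever way round the alkyne is drawn. Two bonds form: C7-C6 and C3-C9. Each joins an end of the ylide to a carbon of the alkyne, and both are drawn as single bonds. The drawing has no bond that breaks outright. C6-C9 is a double bond in the product, and the carbon-nitrogen triple bond of the ylide stands there as a carbon-nitrogen double bond. The product carries no formal charges. Its new ring is five-membered, with four carbons and one nitrogen, and read around it the atoms run C7, N1, C3, C9, C6 and back to C7. C3 is the one ring carbon outside both double bonds.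

In this class two molecules become one; both reaction energies are taken between the separate, relaxed molecules of the two sides, the reactant side's energy being taken off the product side's; the level is B3LYP-D3(BJ)/def2-SVP in the gas phase, for geometries and harmonic frequencies too. The electronic reaction energy of this step, -94.0 kcal/mol, becomes -89.3 kcal/mol with zero-point energy: the correction amounts to +4.7 kcal/mol. Every vibration keeps some energy even at absolute zero, its zero-point energy; two molecules end as one, so free motion has turned into further vibrations, and the product side holds more zero-point energy. Whatever the class, over 22,029 computed steps in which two molecules become one, the largest with 28 non-hydrogen atoms, the median correction is +4.5 kcal/mol, four in five from +3.4 kcal/mol to +5.6 kcal/mol; where no class is known, add 4.5 kcal/mol to the electronic reaction energy and keep a margin of 1.1 kcal/mol. That count is mostly of cycloadditions, though, and a whole class of any kind can lie outside its margin. In this class by itself 296 steps are counted: a median correction of +5.7 kcal/mol, with four in five from +5.4 kcal/mol to +6.4 kcal/mol; this step's own correction lies under that range. The class's rule gives a further step's reaction energy with zero-point energy as its electronic reaction energy plus 5.7 kcal/mol, give or take 0.7 kcal/mol, that range's farthest reach from its median; it is the correction's spread that the margin measures: how accurate the reaction energy is at this level is another matter. On this step the coarser rule gives -89.5 kcal/mol against -89.3 kcal/mol computed: 0.2 kcal/mol apart, inside the coarser rule's margin of 1.1 kcal/mol. The class's rule on this step: -94.0 kcal/mol plus 5.7 kcal/mol gives -88.3 kcal/mol, 1.0 kcal/mol from the computed -89.3 kcal/mol, outside the class's margin of 0.7 kcal/mol; of the two the rule by the count of molecules lands nearer. On the same geometries the more reliable ωB97M-V/def2-TZVP gives this step an electronic reaction energy of -101.6 kcal/mol.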